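Start with what sits on the reacting atoms. The azide `C[N:7]=[N+:6]=[N-:3]` carries a methyl group on N7, while N3 is the free end of the three-nitrogen chain and N6 lies between them. In the alkyne `CC[C:1]#[C:5]C(=O)OC`, C1 bears an ethyl group and C5 bears the methyl ester group. The new bond N7-C1 forms and the new bond N3-C5 forms, so the methyl-bearing nitrogen ends up next to the ethyl-bearing carbon. The product `CCc1c(C(=O)OC)nnn1C` is a five-membered ring with three nitrogens in a row and a substituent on three of its positions.

How high is the climb, judged from the drawing alone? The forecaster reasoned that both new bonds would close in a single pericyclic event. It reasoned that thermal additions of an azide to an alkyne should be slow by nature. The forecaster thought the ester would pull electron density out of the triple bond and ease the approach of N3 to C5. The forecaster argued that the ethyl group next to the methyl group on N7 would take back part of that help. For the energy released, the forecaster reasoned that trading two pi bonds for two sigma bonds should pay off heavily, and that a high-energy alkyne giving a stabilised ring would add to it. It assumed that the ester would keep its conjugation in the product.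

Now the numbers need a convention: the level is ωB97M-V/def2-TZVP//B3LYP-D3(BJ)/def2-SVP in the gas phase and the energies are given in electronic energy, unless something else is named; a barrier is counted from the separated molecules. For this saddle point, whose reacting atoms form a ring of five atoms, the calculation finds a barrier of 17.8 kcal/mol in electronic energy above the separated molecules at ωB97M-V/def2-TZVP//B3LYP-D3(BJ)/def2-SVP in the gas phase. The blind forecast of 24.0 kcal/mol for the barrier in electronic energy above the separated molecules at ωB97M-V/def2-TZVP//B3LYP-D3(BJ)/def2-SVP in the gas phase came out 6.2 kcal/mol too high. Across the step as a whole comes a reaction energy of -80.1 kcal/mol in electronic energy between the separate, relaxed molecules of the two sides at ωB97M-V/def2-TZVP//B3LYP-D3(BJ)/def2-SVP in the gas phase. On that side of the ledger, the blind forecast of -62.0 kcal/mol for the reaction energy in electronic energy between the separate, relaxed molecules of the two sides at ωB97M-V/def2-TZVP//B3LYP-D3(BJ)/def2-SVP in the gas phase came out 18.1 kcal/mol too high.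

The same saddle point can be quoted with other figures. Method by method, with the saddle point and the minima on both sides kept as optimised at B3LYP-D3(BJ)/def2-SVP, the barrier in electronic energy above the separated molecules in the gas phase comes to 13.0 kcal/mol at B3LYP-D3(BJ)/def2-SVP, 17.6 kcal/mol at M06-2X/6-311+G(d,p), 16.4 kcal/mol at M06-2X/6-31G(d) and 17.8 kcal/mol at ωB97M-V/def2-TZVP. Against the geometry's own method, going from B3LYP-D3(BJ)/def2-SVP to M06-2X/6-311+G(d,p)//B3LYP-D3(BJ)/def2-SVP, in electronic energy in the gas phase, raises the barrier, counted from the separated molecules, by 4.6 kcal/mol. Likewise, going from B3LYP-D3(BJ)/def2-SVP to M06-2X/6-31G(d)//B3LYP-D3(BJ)/def2-SVP, in electronic energy in the gas phase, raises the barrier, counted from the separated molecules, by 3.4 kcal/mol.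

Solvent comes last. For the polar medium, going from the gas phase to a conductor-like polarizable continuum model of acetonitrile at B3LYP-D3(BJ)/def2-SVP, in electronic energy, moves the barrier, counted from the separated molecules, by 0.6 kcal/mol, which counts as about the same, and going from the gas phase to the SMD (solvation model based on density) continuum model of acetonitrile at B3LYP-D3(BJ)/def2-SVP, in electronic energy, moves the barrier, counted from the separated molecules, by 0.0 kcal/mol, which counts as about the same. For the hydrocarbon medium, going from the gas phase to a conductor-like polarizable continuum model of toluene at B3LYP-D3(BJ)/def2-SVP, in electronic energy, moves the barrier, counted from the separated molecules, by 0.5 kcal/mol, which counts as about the same, and going from the gas phase to the SMD (solvation model based on density) continuum model of toluene at B3LYP-D3(BJ)/def2-SVP, in electronic energy, moves the barrier, counted from the separated molecules, by 0.2 kcal/mol, which counts as about the same.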